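Student: What happens in this step, and how far does its barrier depend on the kind of calculation?

Tutor: Begin with the groups on the reacting atoms in `O=[C:3]([N:4]=[N+:5]=[N-:2])[c:8]1ccccc1C1CCC1>>[N:2]#[N:5].O=[C:3]=[N:4][c:8]1ccccc1C1CCC1`. C3 is a carbonyl carbon, and it bears three neighbours: the oxygen, N4 and C8. N4 is the near end of the azide chain that stands on C3, and that chain of three nitrogens runs on through N5, with its formal positive charge, to N2, with its formal negative charge. C8 is a carbon of the benzene ring. One ring position next to C8 carries a cyclobutyl group. That group is a four-membered ring of carbons, and the reaction as drawn leaves it untouched, as it leaves the benzene ring. As drawn, from left to right, this step is a Curtius rearrangement.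

Now read the bond changes from the two sides. One molecule on the left gives two molecules on the right. Two bonds break: C8-C3 and N4-N5. Breaking N4-N5 separates N5 and N2 from the rest, and N5-N2 becomes the triple bond of dinitrogen, a neutral molecule with both formal charges gone. One bond forms, C8-N4, and C3-N4 rises to a double bond. Look at the path from the ring to the chain: on the left C3 stands between C8 and N4, and on the right C8 and N4 are direct neighbours. What is new on the right is an isocyanate group on the benzene ring: C3, with its link to the ring gone, bears the oxygen and N4 by double bonds.

Counted from the reactant at its lowest located minimum: electronic energies, gas phase, geometries from B3LYP-D3(BJ)/def2-SVP throughout. From B3LYP-D3(BJ)/def2-SVP to B3LYP-D3(BJ)/def2-TZVP this step's barrier goes from 36.8 kcal/mol to 30.4 kcal/mol: by -6.4 kcal/mol. Over 211 steps of the class, computed alike, that change has a median of -5.7 kcal/mol; its middle eight tenths run from -6.8 kcal/mol to -5.2 kcal/mol: this step lies inside that span. A next step of this class computed alike: its barrier at B3LYP-D3(BJ)/def2-SVP plus the class's median, give or take 1.1 kcal/mol, is what to expect at B3LYP-D3(BJ)/def2-TZVP: it held in eight of ten or more of these steps. On this step itself 36.8 kcal/mol with the median added gives 31.1 kcal/mol, 0.7 kcal/mol from the 30.4 kcal/mol at B3LYP-D3(BJ)/def2-TZVP: within that allowance; with nothing added the two barriers lie 6.4 kcal/mol apart; this step is one of the 211 steps counted.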